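Here is my step, `CC/[C:5](C)=[S+:9]/[O-:3].CC(=O)[C:2]#[CH:4]>>CC[C@@:5]1(C)[S:9][O:3][C:2](C(C)=O)=[CH:4]1`: which bonds have to change, and how high is the barrier?

Two bonds have to be made, C5-C4 and O3-C2. Nothing has to break outright: C5-S9 drops to a single bond, and C4-C2 drops to a double bond. S9-O3 is drawn as a single bond on both sides.

Let us read the two partners one at a time. Take the sulfur partner. C5 carries a methyl group and an ethyl group and is doubly bonded to S9. S9 carries O3, and as drawn S9 bears a formal positive charge and O3 a formal negative charge. That gives a chain of three atoms, C5, S9 and O3, with C5 and O3 as its two ends.

Now the other partner. Its triple bond runs between C2 and C4. C4 is the terminal carbon and carries the hydrogen, while C2 carries the acetyl group.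

Join the ends of the chain to the two carbons of the triple bond: C5 bonds to C4, and O3 bonds to C2. Count the ring atoms of the product: three come from the sulfur partner and two from the other, so a five-membered ring closes.

Walk round that ring as drawn. C5 keeps its methyl and ethyl groups and is bonded to S9 and C4. S9 is bonded to C5 and O3. O3 is bonded to S9 and C2. C2 still bears the acetyl group and is doubly bonded to C4, which keeps its hydrogen. The product carries no formal charges. C5 is a stereocentre in the product: methyl, ethyl, S9 and C4 are its four different neighbours. The acetyl group's carbon-oxygen double bond is drawn the same on both sides.

At the saddle point the reacting atoms form a ring of five atoms. So how high is the pass?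

Each number in a solvent rests on single points at the gas-phase geometries, in electronic energy at B3LYP-D3(BJ)/def2-SVP, and is set against the gas phase; the barrier is counted from the complex of the two partners; up to 0.5 kcal/mol counts as about the same.

For this step the calculation gives a barrier of 18.6 kcal/mol in the gas phase.

In acetonitrile the conductor-like model lowers the barrier by 0.6 kcal/mol and SMD lowers it by 1.5 kcal/mol.

In toluene the conductor-like model lowers the barrier by 0.1 kcal/mol and SMD lowers it by 1.0 kcal/mol: the first counts as about the same as in the gas phase.

Between the two solvents in the conductor-like model the barrier differs by 0.5 kcal/mol, which counts as about the same.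

The charges are IAO charges.

The labelled atoms are C5, S9 and O3 of the sulfur partner and C2 and C4 of the triple bond: C5-C4 and O3-C2 form, C5-S9 drops to a single bond, and C4-C2 drops to a double bond.

At the transition state the labelled atoms bear 0.33 e less charge, signs aside, than at the reactant end of the path.

In every 100 steps computed alike whose labelled atoms bear over 0.10 e less charge, signs aside, at the transition state, acetonitrile in the conductor-like model lowers the barrier in 31, raises it in 33 and leaves it about the same in 36: this step belongs to the 31 with the lower barrier; in SMD acetonitrile lowers this step's barrier. With the geometries unchanged, a better level, ωB97M-V/def2-TZVP, gives this step a gas-phase barrier of 25.7 kcal/mol.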